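What happens to the atoms in this step, and what should I allow for on the barrier of the next step like it?

Start from the structures as drawn: `[H]/N=[C:4]([C:1](N)=O)/[C:5](N)=[CH:7]/N>>N=[C:4]=[C:5](N)[CH:7](N)[C:1](N)=O`. What is called its class here: steps of two public data sets, computed anew, whose bonds form, break and change in order between the same elements and in the same pattern as this one's.

Take the groups on the reacting atoms one at a time. C4 is an imine carbon: it carries a double bond to a nitrogen that bears one hydrogen, and its two carbon neighbours are C1 and C5. C1 is the carbon of a primary amide group, with its carbonyl oxygen and its amino group. C5 carries an amino group and is joined by a double bond to C7, and C7 carries a second amino group and one hydrogen. The reactant is therefore an open chain of three carbons, C4, C5 and C7, with the imine at C4, an amino group on each of C5 and C7, and the amide group attached at C4.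

Now the change. The amide group leaves C4 and ends up on C7, the opposite end of that chain: C1-C4 breaks and C1-C7 forms. At the saddle point the reacting atoms C1, C4, C5 and C7 form a ring of four atoms. C4-C5 rises to a double bond, and C5-C7 drops to a single bond. In the product, C4 bears two double bonds, one to its nitrogen and one to C5, which makes a ketenimine; C5 keeps its amino group; and C7 now bears the amide group beside its amino group and its hydrogen.

Barriers from the minimum at the reactant end of the path, in electronic energy, in the gas phase, on geometries optimised at B3LYP-D3(BJ)/def2-SVP. At B3LYP/def2-SVP this step's barrier is 78.3 kcal/mol, at B3LYP-D3(BJ)/def2-SVP 77.8 kcal/mol: a move by -0.5 kcal/mol. For that change the class's median is -0.4 kcal/mol over 808 steps computed alike; eight of ten lie between -1.4 kcal/mol and +0.4 kcal/mol; this step lies inside that span. Between B3LYP/def2-SVP and B3LYP-D3(BJ)/def2-SVP the class's median move is small, -0.4 kcal/mol: on a next step of this class computed alike it is the allowance that counts: 1.0 kcal/mol around the barrier at B3LYP/def2-SVP with the median added, as in eight of ten or more of these steps. For this step the sum is 77.9 kcal/mol and the barrier at B3LYP-D3(BJ)/def2-SVP 77.8 kcal/mol: 0.1 kcal/mol apart, within the allowance; taken as it is, the barrier at B3LYP/def2-SVP misses that at B3LYP-D3(BJ)/def2-SVP by 0.5 kcal/mol; this step is one of the 808 steps counted.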